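`[RhH:4]<-1(<-[CH2:3]=[CH:2]1CN(C)C(=O)[C@]1(C[C@H]1CN)c1cscc1)(<-[P](C(C)C)(C(C)C)C(C)C)(<-[C-:5]#[O+])<-[C-]#[O+]`

I start with the organic partner: a terminal alkene, C2 and C3, held side-on on the rhodium atom Rh4. From C2 a methylene group leads to an amide nitrogen that also carries a methyl group. The amide carbonyl carbon sits on a cyclopropane ring. That same ring carbon holds a thiophene ring, and its neighbour in the ring holds an aminomethyl group.

Here is the step: `[RhH:4]<-1(<-[CH2:3]=[CH:2]1CN(C)C(=O)[C@]1(C[C@H]1CN)c1cscc1)(<-[P](C(C)C)(C(C)C)C(C)C)(<-[C-:5]#[O+])<-[C-]#[O+]>>[Rh:4]([C@H:2]([CH3:3])CN(C)C([C@@]1(c2ccsc2)C[C@H]1CN)=O)(<-[C-:5]#[O+])(<-[C-]#[O+])<-[P](C(C)C)(C(C)C)C(C)C`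

OrbMol v2 (a neural network potential) produced the geometries and energies.

I read the drawing first. An arrow marks a ligand atom that lends electrons to the metal, and arrows from neighbouring carbons stand together for one side-on hold. At the start Rh4 bears triisopropylphosphine and two carbon monoxide ligands. H4 sits on the metal too, with a bond of its own.

What happens here is a hydride shift from rhodium to the end carbon of a bound alkene.

Now I follow the atoms. In the drawing C3-H4 forms while Rh4-H4 and Rh4-C3 break. C2 stays on the metal. In the end drawing it is an alkyl carbon joined to Rh4 by a single bond, and C3 has become a methyl group on it. Every ligand stays on the metal. The amide, the cyclopropane, the thiophene and the amine keep their bonds.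

The drawing leaves me with questions. Does the alkene already face H4, or must it turn first? How far has H4 gone from the metal at the transition state? Does C2-C3 still read as an alkene there? How many arrangements of the ligands were tried? How tall is the climb?

I take the shape first. At the start the alkene lies across the line from Rh4 to H4, so its turn is part of the climb. Before the step Rh4-H4 is 1.56 Å, at the transition state 1.62 Å. C3-H4 is 1.58 Å in the transition state and 1.09 Å after the step. Rh4-C3 is 2.23 Å in the transition state, and Rh4-C2 is 2.13 Å at the transition state. C2-C3 reads 1.44 Å in the transition state, against 1.39 Å before the step and 1.54 Å after the step. At the saddle point I picture a ring of Rh4, H4, C3 and C2. The angle C2-Rh4-H4 is 75° at the transition state, and at the saddle point the angle Rh4-H4-C3 comes to 89°. C5 is the carbon of a carbon monoxide ligand. Rh4-C5 is 1.92 Å before the step and 1.96 Å at the saddle point.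

Then I turn to the energies, and I check where they come from.

OrbMol v2 imitates ωB97M-V/def2-TZVPD; a small network trained at that level on similar steps corrected its electronic energies.

The electronic energies contain no zero-point energy, and a hydrogen moves in this step.

The scale is gas-phase electronic energy, from the first minimum.

I read a climb of 15.9 kcal/mol to the saddle point.

A single starting conformer lies behind the barrier.

One arrangement of the ligands was computed. Counted from the start, the final form is 2.1 kcal/mol lower. That leaves 18.0 kcal/mol for the reverse step.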